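Two amino groups, an amide group and a hydroxyl group sit on the carbon-carbon double bond of the reactant in `N[C:9](=O)/[C:1](N)=[C:2](/N)[OH:4]>>N[C:2]#[C:1]N.N[C:9](=O)[OH:4]`. A carbon-oxygen bond forms, a carbon-carbon bond breaks, a carbon-oxygen bond breaks and a carbon-carbon double bond becomes a triple bond: this pattern the step shares with the other members of its class, steps that start from one molecule, all from a public data set, all recomputed at one level. For the class it counts which bonds change and which of them share an atom, nothing else in the molecule; no member has more than 10 non-hydrogen atoms.

Which group stands on which carbon? C1 bears an amino group and the amide carbon C9, and C2 bears an amino group and the hydroxyl oxygen O4. C9 itself carries a carbonyl oxygen and a third amino group. C9 and O4 therefore stand on neighbouring carbons of the double bond.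

What has to happen between these atoms? The hydroxyl group passes from C2 to C9: C2-O4 breaks and C9-O4 forms. C9-C1 breaks, which takes the amide carbon off C1 and splits the reactant into two molecules. C2-C1, drawn as a double bond, rises to a triple bond.

Which atoms make up the saddle point's ring? C9, C1, C2 and O4 form a ring of four atoms there.

What is new in the products? One molecule is an alkyne in which C1 and C2 each bear an amino group on the new triple bond. The other is carbamic acid, where C9 now bears the hydroxyl group beside its carbonyl oxygen and amino group.

B3LYP-D3(BJ)/def2-SVP, gas phase, for energies, geometries and harmonic frequencies alike; in this class one molecule passes through the saddle point, and both barriers count from the minimum at the reactant end of the path. Zero-point energy is what a molecule's vibrations keep at absolute zero; a barrier takes in its change from starting point to saddle point. The electronic barrier of this step, 93.0 kcal/mol, becomes 91.0 kcal/mol with zero-point energy: the correction amounts to -2.0 kcal/mol. 78 steps of the class are counted: their median correction is -3.4 kcal/mol, and four of five run from -4.2 kcal/mol to -2.4 kcal/mol; this step's correction lies over that range. An estimate for a further step of the class: its electronic barrier with 3.4 kcal/mol taken off, give or take 1.0 kcal/mol; at least four counted steps in five bear that out. Tried on this step: 93.0 kcal/mol with 3.4 kcal/mol taken off comes to 89.6 kcal/mol; the calculation gives 91.0 kcal/mol: 1.4 kcal/mol off, outside the margin.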